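`Fc1ccc([N:9]=[N+:4]=[N-:5])cc1.C[Se][CH:3]=[CH2:8]`

We start with the ring of five atoms in which the bonds change: N9, N4 and N5 of the azide, C3 and C8 of the alkene. We write the whole step on the board as `Fc1ccc([N:9]=[N+:4]=[N-:5])cc1.C[Se][CH:3]=[CH2:8]>>C[Se][C@H:3]1[N:5]=[N:4][N:9](c2ccc(F)cc2)[CH2:8]1`. The step drawn here, read from left to right, is a 1,3-dipolar cycloaddition of an azide to an alkene.

Take the azide. N9 carries the aryl ring, with the fluorine para to it, N4 stands in the middle of the chain with a formal plus charge, and N5 is the terminal nitrogen with a formal minus charge. Now the alkene. C3 carries the selenium with its methyl group, and C8 is the methylene end. Two bonds form, N9-C8 and N5-C3. Reading round the drawn product, we pass C3, N5, N4, N9 and C8 and come back to C3, so the selenium stands on the ring carbon joined to N5, and the aryl ring on the ring nitrogen joined to C8. N9-N4 drops to a single bond, and C8-C3 drops to a single bond. In the drawn product N4 and N5 carry no formal charge.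

The drawing tells us which atoms end up joined; the rest we have to ask of the calculation. We need two conventions for that. The level is B3LYP-D3(BJ)/def2-SVP in the gas phase, the energies are given in electronic energy and a barrier is counted from the complex of the two partners, unless something else is named. The bond orders are of Wiberg's kind, in the IAO basis.

Now we walk from the reactant end toward the product end. Do N5-C3 and N9-C8 change together, or one after the other? Along the path N5-C3 and N9-C8 change together. Along the path the bonds change in one stage.

Where on the way does the transition state lie? The transition state is reached at 45% of the stretch of the path in which the bonds change. How high is that saddle point? The calculation finds a barrier that comes to 21.3 kcal/mol in electronic energy above the complex of the two partners at B3LYP-D3(BJ)/def2-SVP in the gas phase. Beside it stands a barrier that comes to 25.3 kcal/mol in electronic energy above the complex of the two partners at ωB97M-V/def2-TZVP//B3LYP-D3(BJ)/def2-SVP in the gas phase. Which of the two new bonds has come further at the transition state? At the transition state, N9-C8 and N5-C3 are about equally far along. And how far have the bond changes come there? Judged by how far the bond changes have come at the transition state, 35% on average (under 40% early, over 60% late), the transition state is early; the per cent of the stretch says where it lies on the way, which is another measure.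

Our eyes go to N9-C8 and N5-C3: the point at 51% of the stretch of the path in which the bonds change has an electronic energy at B3LYP-D3(BJ)/def2-SVP in the gas phase of 20.8 kcal/mol above the complex of the two partners, with 2.05 Å for N9-C8 (bond order 0.43), 2.09 Å for N5-C3 (0.44). We stay with the same two bonds, N9-C8 and N5-C3: the point at 100% of that stretch has an energy of -12.8 kcal/mol, with 1.56 Å for N9-C8 (bond order 0.92), 1.55 Å for N5-C3 (0.96).

At 100% of that stretch the path is not yet at its end: the energy there lies 8.4 kcal/mol above the minimum at the product end of the path. End to end, the calculation gives a reaction energy that comes to -21.2 kcal/mol in electronic energy between the minima at the two ends of the path at B3LYP-D3(BJ)/def2-SVP in the gas phase.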